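The reaction as drawn is `Fc1c(F)c(F)c([C:5]2=[CH:9][CH2:2][CH2:4]2)c(F)c1F>>Fc1c(F)c(F)c([C:5]([CH:9]=[CH2:2])=[CH2:4])c(F)c1F`, and the one substituent on its reacting atoms is a pentafluorophenyl group, bonded to C5. As drawn, from left to right, this step is an electrocyclic ring opening of a cyclobutene.

The reactant is a cyclobutene that carries this aryl group: a four-membered ring of the carbons C5, C9, C2 and C4. C5 and C9 are the two alkene carbons of the ring, joined by its double bond. C5 bears no hydrogen, and its three neighbours are C9, C4 and a carbon of the aryl ring. C9 bears one hydrogen. C2 and C4 are the two saturated carbons of the ring, each a methylene group, and they are bonded to each other. C2 has C9 as its other ring neighbour, whereas C4 has C5, the carbon with the aryl group, so the two methylene groups differ in what stands next to them. Each of the five remaining positions of the aryl ring bears a fluorine atom: two ortho, two meta and one para. No fluorine stands on a reacting atom, and the bond that joins the aryl group to the ring is absent from the list of changing bonds.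

Four bonds change, all of them among the four ring carbons. C2-C4 breaks, and the ring opens there; no new bond forms between atoms that were unbonded in the reactant. C9-C5 drops to a single bond, while C2-C9 and C5-C4 each rise to a double bond. The product is an open-chain conjugated diene, an isomer of the reactant, with C2 and C4 as its two methylene ends and the aryl group on an inner carbon of the diene.

In this class one molecule passes through the saddle point; level, geometries and harmonic frequencies: B3LYP-D3(BJ)/def2-SVP; an ideal gas, 298.15 K, 1 atm; barriers count from the reactant at its lowest located minimum. The Gibbs free energy of activation is the electronic barrier plus the changes in zero-point energy and thermal enthalpy, plus the entropy term, which is minus the temperature times the change in entropy. A correction of -1.8 kcal/mol leads from 36.9 kcal/mol in electronic energy to 35.1 kcal/mol in free energy. In the 208 reactions counted for this class the median correction is -1.8 kcal/mol, four in five from -2.5 kcal/mol to -1.3 kcal/mol; here it lies inside that range. For a further reaction of the class: its electronic barrier less 1.8 kcal/mol, margin 0.7 kcal/mol: enough in at least four of five counted reactions. Here: 36.9 kcal/mol less 1.8 kcal/mol leaves 35.1 kcal/mol, against 35.1 kcal/mol computed: 0.0 kcal/mol apart, inside the margin.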